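The ring of atoms in which the bonds change can be read from the reaction as drawn, `C[CH:8]=[N+:6]=[N-:7].COB(OC)[C:2]#[CH:4]>>COB(OC)[C:2]1=[CH:4][N:7]=[N:6][C@@H:8]1C`. On the left stand two molecules. `C[CH:8]=[N+:6]=[N-:7]` is diazoethane: C8 carries one hydrogen and a methyl group and is doubly bonded to N6, which bears the formal positive charge, while the terminal N7, doubly bonded to N6, bears the formal negative charge. `[CH:4]#[C:2]B(OC)OC` is a terminal alkyne: C2 and C4 are joined by a triple bond, C4 carries the alkyne hydrogen, and C2 carries a boron atom with two methoxy groups. At the saddle point the reacting atoms form a ring of five: C8, C2, C4, N7 and N6, taken around the ring. Three sides of that ring are bonds present in the reactants: C8-N6, N6-N7 and C2-C4. The other two sides are the bonds still missing there: C8-C2 and N7-C4.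

Reading across the arrow, C8-C2 forms, joining the carbon of the diazo unit to the boron-bearing carbon of the alkyne. N7-C4 forms as well, joining the terminal nitrogen to the alkyne carbon that carries the hydrogen. C8-N6 drops to a single bond. C2-C4 drops to a double bond. N6-N7 stands as a double bond in both drawings, and the formal charges on N6 and N7 are gone from the product. C8 ends with four single bonds: to N6, to C2, to its methyl carbon and to its hydrogen. The boron atom stays on C2 with both methoxy groups. The product, `COB(OC)[C:2]1=[CH:4][N:7]=[N:6][C@@H:8]1C`, is a neutral five-membered ring of three carbons and two adjacent nitrogens, with C8 as its one saturated ring atom.

Each number in a solvent rests on single points at the gas-phase geometries, in electronic energy at B3LYP-D3(BJ)/def2-SVP, and is set against the gas phase; the barrier is counted from the complex of the two partners; up to 0.5 kcal/mol counts as about the same. For the step as drawn, the calculation arrives at a barrier of 15.7 kcal/mol in the gas phase. The conductor-like model raises the barrier by 0.2 kcal/mol in acetonitrile and raises it by 0.2 kcal/mol in toluene: both count as about the same as in the gas phase. SMD lowers the barrier by 0.2 kcal/mol in acetonitrile and lowers it by 0.2 kcal/mol in toluene: both count as about the same as in the gas phase. Which of the two continuum models is used, the conductor-like one or SMD, moves the barrier by no more than 0.5 kcal/mol for either solvent. The charges are IAO charges. The labelled atoms are C8, N6 and N7 of the diazo unit and C2 and C4 of the alkyne, where C8-C2 and N7-C4 form, C8-N6 drops to a single bond and C2-C4 drops to a double bond. The labelled atoms bear 0.25 e less charge, whatever its sign, at the transition state than at the reactant end of the path. Take 100 steps computed alike whose labelled atoms bear over 0.10 e less charge, signs aside, at the transition state: acetonitrile in the conductor-like model lowers the barrier in 31 of them, leaves it about the same in 36 and raises it in 33; this step is among the 36 with about the same barrier; in SMD acetonitrile leaves this step's barrier about the same.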